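Take the reaction as drawn, `C[O:3][C:6](C)(C)[CH2:5][OH:7]>>C[O:3][CH2:5][C:6](C)(C)[OH:7]`, and look at what sits on the reacting atoms. The class of this step gathers steps that start from one molecule, drawn from two public data sets and recomputed at one level, in each of which, as here, two carbon-oxygen bonds form and two carbon-oxygen bonds break. The sorting looks at the changing bonds and at which of them share an atom, at nothing beyond in the molecule; the members hold up to 9 non-hydrogen atoms.

So what do you find at C6? It carries two methyl groups, the oxygen O3 and the methylene carbon C5, and it bears no hydrogen. And is O3 a hydroxyl oxygen? No: O3 bears a methyl group on its other side, which makes it the oxygen of a methoxy group. Now turn to C5, the neighbour of C6 in the chain. It bears two hydrogens and the oxygen O7, and O7 carries a hydrogen of its own, so you are looking at a hydroxyl group. You have a primary alcohol, then, with a tertiary ether carbon directly beside its methylene carbon, and each of the two carbons carries one oxygen. Which bonds change? C6-O3 breaks and C5-O7 breaks; C6-O7 forms and C5-O3 forms. What does the product carry at these two carbons? C6 bears the hydroxyl group through O7, making a tertiary alcohol, and C5 bears the methoxy group through O3. And the shape at the saddle point? There the reacting atoms C6, O3, C5 and O7 form a ring of four atoms.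

The two barriers are taken from the minimum at the reactant end of the path; one level serves throughout, B3LYP-D3(BJ)/def2-SVP, for geometries and harmonic frequencies too; free energies are for an ideal gas at 1 atm, 298.15 K; in this class one molecule passes through the saddle point. A Gibbs free energy of activation adds to the electronic barrier the changes in zero-point energy, thermal enthalpy and, times minus the temperature, entropy. A correction of -4.4 kcal/mol leads from this step's barrier of 80.8 kcal/mol in electronic energy to 76.4 kcal/mol in free energy. By itself the entropy term is -1.0 kcal/mol: on one molecule's way to the saddle point, translation and nearly all rotation stay as they were. Among 127 steps of this class the correction runs from -4.9 kcal/mol to -2.6 kcal/mol in four cases of five, with -3.5 kcal/mol as its median; the step told here lies inside that range. The rule to carry over: electronic barrier less 3.5 kcal/mol gives the barrier in free energy, within 1.4 kcal/mol for at least four in five counted steps. For this step the median correction gives 77.3 kcal/mol, the computed barrier 76.4 kcal/mol: a gap of 0.9 kcal/mol, inside the margin.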